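Start from the drawing, `C[N-:7][N+:6]#[C:2]C(F)(F)F.FC(F)(F)Oc1ccc([C:9]#[N:3])cc1>>C[n:7]1[n:6][c:2](C(F)(F)F)[n:3][c:9]1-c1ccc(OC(F)(F)F)cc1`: a methyl group sits on N7, a trifluoromethyl group on C2, and a benzene ring on C9, with a trifluoromethoxy group para to C9 on that ring. As drawn, from left to right, this step is a 1,3-dipolar cycloaddition of a nitrile imine to a cyano group. Left-hand molecule: a three-atom unit of C2, N6 and N7, with N6 in the middle, triple-bonded to C2 and single-bonded to N7. The drawing gives N6 a formal plus and N7 a formal minus. C2 has one substituent, the trifluoromethyl group, and N7 has one, the methyl group. Right-hand molecule: the cyano group is C9 triple-bonded to N3, with C9 joined to the benzene ring and N3 terminal, bearing nothing else. Two bonds form. C2-N3 joins the carbon end of the three-atom unit to the cyano nitrogen, and N7-C9 joins the nitrogen end of that unit to the cyano carbon. In the same step, C2-N6 drops to a double bond, and N3-C9 drops to a double bond too, reading the product in one of its alternating-bond drawings. What is new in the product is a five-membered ring of three nitrogens and two carbons, neutral throughout: C2 bears the trifluoromethyl group, C9 the substituted benzene ring, and N7 the methyl group. In this class two molecules meet at the saddle point; level, geometries and harmonic frequencies: B3LYP-D3(BJ)/def2-SVP; ideal gases, 298.15 K, 1 atm each; barriers count from the separated molecules. From electronic to Gibbs free energy a barrier adds three changes: zero-point energy, thermal enthalpy, and entropy times minus the temperature. +14.7 kcal/mol: that is the correction of this step, whose barrier is 4.2 kcal/mol in electronic energy and 18.9 kcal/mol in free energy. +14.5 kcal/mol is the entropy term by itself: where two molecules moved and turned freely, one unit does so at the saddle point, and the rest has become vibration. Over 48 counted steps of the class: a median correction of +13.2 kcal/mol, +12.2 kcal/mol to +14.4 kcal/mol for four in five; this step's correction lies over that range. To estimate a further step of this class, add 13.2 kcal/mol to its electronic barrier and expect to be within 1.2 kcal/mol, as for at least four in five counted steps. 4.2 kcal/mol plus 13.2 kcal/mol makes 17.4 kcal/mol; computed: 18.9 kcal/mol; the gap, 1.5 kcal/mol, lies outside the margin.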